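`[CH3:9][OH:1].C[C:2](C)=[N:3]c1ccncc1`

I start with what is drawn. C2 carries two methyl groups and a double bond to N3. N3 carries a pyridine ring. C9 is the carbon of methanol. It holds O1 and three hydrogens, one of them H9. O1 holds H1. I write the step down: `[CH3:9][OH:1].C[C:2](C)=[N:3]c1ccncc1>>[CH2:9]=[O:1].C[CH:2](C)[NH:3]c1ccncc1`. As drawn, from left to right, this step is an uncatalysed transfer of two hydrogens from an alcohol to an imine.

I read the changes off the two sides. H9-C2 forms and H1-N3 forms. H9-C9 breaks and O1-H1 breaks. C9-O1 rises to a double bond and C2-N3 drops to a single bond. So H9 goes from C9 to C2, and H1 goes from O1 to N3.

I turn to the forecaster. The forecaster judged methanol a poor hydride donor. It reasoned that the two methyl groups would make C2 a weak hydride acceptor. It reasoned that the pyridine ring would make N3 a worse proton acceptor. The forecaster concluded that the barrier would stand well above those of catalysed hydrogen transfers. The forecaster reasoned that H1 would shift to N3 ahead of H9 moving to C2. It argued that this shift should leave partial alkoxide character on O1 and loosen the bond to H9. The forecaster expected a central transition state. It concluded that the path would run in two stages through a single saddle.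

Now I follow the path. The level is B3LYP-D3(BJ)/def2-SVP in the gas phase and the energies are given in electronic energy, unless something else is named; a barrier is counted from the complex of the two partners. The bond orders are of Wiberg's kind, in the IAO basis and the charges are IAO charges. I look at H1 between O1 and N3, and at H9 between C9 and C2. 25% into the stretch of the path in which the bonds change, the electronic energy at B3LYP-D3(BJ)/def2-SVP in the gas phase stands at 19.0 kcal/mol above the complex of the two partners; H9-C2 is 1.75 Å long (bond order 0.09), H1-N3 is 1.47 Å long (0.23), H9-C9 is 1.12 Å long (0.86), O1-H1 is 1.02 Å long (0.65).

Where does the transition state lie? The transition state lies at 45% of the stretch of the path in which the bonds change.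

How high is that saddle? The calculation gives a barrier of 38.5 kcal/mol in electronic energy above the complex of the two partners at ωB97M-V/def2-TZVP//B3LYP-D3(BJ)/def2-SVP in the gas phase. The path's own energies carry a barrier of 31.6 kcal/mol in electronic energy above the complex of the two partners at B3LYP-D3(BJ)/def2-SVP in the gas phase. The blind forecast of 40.0 kcal/mol for the barrier in electronic energy above the complex of the two partners at B3LYP-D3(BJ)/def2-SVP in the gas phase lies 8.4 kcal/mol over the calculated value.

How far have the bonds come at that saddle? The blind forecast that the transition state would be central holds: judged by how far the bond changes have come at the transition state, 54% on average (under 40% early, over 60% late), the transition state is central; the per cent of the stretch says where it lies on the way, which is another measure.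

Do the bonds change together or one after the other? The blind forecast that the path would run in two stages does not hold: along the path the bonds change in one stage. Turning to H1-N3 and H9-C2, the forecast that H1-N3 would change before H9-C2 along the path has the numbers leaning in its favour: they put H1-N3 ahead, though not by enough on every measure for a firm call. H1-N3 reaches half of its change at 36% of the stretch of the path in which the bonds change, and H9-C2 reaches half of its change at 52% of that stretch. On the breaking side, O1-H1 reaches half of its change at 36% of that stretch, and H9-C9 reaches half of its change at 50% of that stretch.

Now I look at H9 and its two neighbours, C9 and C2. 51% into the stretch of the path in which the bonds change, the electronic energy at B3LYP-D3(BJ)/def2-SVP in the gas phase stands at 30.6 kcal/mol above the complex of the two partners; H9-C2 is 1.42 Å long (bond order 0.44), H1-N3 is 1.07 Å long (0.71), H9-C9 is 1.36 Å long (0.47), O1-H1 is 1.51 Å long (0.18). The point at 51% of that stretch is not the path's end: its energy stands 31.4 kcal/mol above the minimum at the product end of the path. The step has a reaction energy of -0.8 kcal/mol in electronic energy between the minima at the two ends of the path at B3LYP-D3(BJ)/def2-SVP in the gas phase.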